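Which bonds change in this step, between which atoms, how far is its barrier corrected, and what margin belongs on a further reaction of the same class? The ring of atoms in which the bonds change can be read off the labels of the reaction as drawn: `C/[N:7]=[N+:9](\C)[N-:1]C(=O)CC#N.CS[C:8]#[CH:4]>>CS[C:8]1=[CH:4][N:1](C(=O)CC#N)[N:9](C)[N:7]1C`. As drawn, from left to right, this step is a 1,3-dipolar cycloaddition of an azimine to an alkyne. At the saddle point the reacting atoms form a ring of five, N1, N9, N7, C8 and C4: three nitrogens from one molecule and two carbons from the other.

The azimine `C/[N:7]=[N+:9](\C)[N-:1]C(=O)CC#N` is an open chain of three nitrogens. N7 carries a methyl group and is drawn with a double bond to the middle atom, N9, which carries another methyl group and the formal positive charge. N9 is joined by a single bond to N1, which carries the formal negative charge and an acyl group: a carbonyl carbon bonded to a methylene, and that methylene bears the cyano group. The alkyne `[CH:4]#[C:8]SC` has a triple bond between C8 and C4; C8 carries a sulfur that bears a methyl group, and C4 carries a hydrogen.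

Two bonds form. N7-C8 joins one end of the nitrogen chain to the sulfur-bearing carbon, and N1-C4 joins the other end to the carbon with the hydrogen. N7-N9 drops to a single bond. C8-C4 is drawn as a triple bond on the left and as a double bond on the right. The product `CS[C:8]1=[CH:4][N:1](C(=O)CC#N)[N:9](C)[N:7]1C` is a neutral five-membered ring of three adjacent nitrogens and two carbons, in which N1 bears the acyl group, N9 and N7 each bear a methyl group, C8 bears the sulfur group and C4 bears the hydrogen.

Counted from the separated molecules; in this class two molecules meet at the saddle point; all at B3LYP-D3(BJ)/def2-SVP in the gas phase, the geometries and harmonic frequencies too. Zero-point energy is what a molecule's vibrations keep at absolute zero; a barrier takes in its change from starting point to saddle point. In electronic energy 3.9 kcal/mol, with zero-point energy 4.8 kcal/mol: this reaction's correction comes to +0.9 kcal/mol. 338 reactions counted for the class: a median correction of +1.0 kcal/mol, four in five between +0.7 kcal/mol and +1.3 kcal/mol. Adding 1.0 kcal/mol to the electronic barrier of each of these reactions gave the one with zero-point energy to within 0.3 kcal/mol in at least four cases in five: the margin to keep. 3.9 kcal/mol plus 1.0 kcal/mol makes 4.9 kcal/mol; computed: 4.8 kcal/mol; the gap, 0.1 kcal/mol, lies inside the margin.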